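Start with what is on the page: `FC(F)(F)[C:8]([CH:9]=[CH2:2])=[CH2:3].CC/[CH:6]=[N:5]/C>>CC[C@H:6]1[CH2:2][CH:9]=[C:8](C(F)(F)F)[CH2:3][N:5]1C`. The trifluoromethyl group sits on C8, an inner carbon of the diene, right beside the methylene end C3. The other methylene end, C2, hangs on C9, which carries only a hydrogen. On the imine, C6 carries an ethyl group and N5 carries a methyl group.

As drawn, from left to right, this step is a hetero-Diels-Alder reaction of a diene with a heterodienophile.

C2-C6 forms, C3-N5 forms, and a ring of six atoms closes. C9-C8 rises to a double bond. C2-C9 drops to a single bond, C8-C3 drops to a single bond and C6-N5 drops to a single bond.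

The forecaster reasoned that the trifluoromethyl group would pull down the frontier orbitals of the diene and give no help with a neutral imine. It thought that an imine with a plain alkyl group on nitrogen would be a sluggish partner. The forecaster assumed that the diene would also have to pay to reach the shape it needs. The reaction energy should come from trading two pi bonds for two sigma bonds. The forecaster reasoned that the gain would be smaller than in the all-carbon case because the imine pi bond would be strong.

Now for the calculation. Unless something else is named, barriers are counted from the separated molecules and given in electronic energy, in the gas phase, at ωB97M-V/def2-TZVP//B3LYP-D3(BJ)/def2-SVP. The calculation gives a barrier that comes to 18.8 kcal/mol in electronic energy above the separated molecules at ωB97M-V/def2-TZVP//B3LYP-D3(BJ)/def2-SVP in the gas phase. On the height of the climb, the blind forecast of 28.0 kcal/mol for the barrier in electronic energy above the separated molecules at ωB97M-V/def2-TZVP//B3LYP-D3(BJ)/def2-SVP in the gas phase was 9.2 kcal/mol too high.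

With zero-point energy counted, the climb is a barrier that comes to 20.7 kcal/mol in electronic energy with zero-point energy above the separated molecules at ωB97M-V/def2-TZVP//B3LYP-D3(BJ)/def2-SVP in the gas phase. The enthalpy of activation is the enthalpy of the saddle point minus that of the separated starting molecules. For this quantity the step shows a barrier that comes to 20.1 kcal/mol in enthalpy above the separated molecules at ωB97M-V/def2-TZVP//B3LYP-D3(BJ)/def2-SVP in the gas phase. Free energy brings a barrier that comes to 33.7 kcal/mol in free energy (harmonic, 1 atm) above the separated molecules at ωB97M-V/def2-TZVP//B3LYP-D3(BJ)/def2-SVP in the gas phase. A different treatment of the low modes leads to a barrier that comes to 34.5 kcal/mol in free energy (low modes after Grimme, 1 atm) above the separated molecules at ωB97M-V/def2-TZVP//B3LYP-D3(BJ)/def2-SVP in the gas phase. A change of standard state gives a barrier that comes to 31.8 kcal/mol in free energy (harmonic, 1 M) above the separated molecules at ωB97M-V/def2-TZVP//B3LYP-D3(BJ)/def2-SVP in the gas phase. The same change, with the low modes treated the other way, gives a barrier that comes to 32.6 kcal/mol in free energy (low modes after Grimme, 1 M) above the separated molecules at ωB97M-V/def2-TZVP//B3LYP-D3(BJ)/def2-SVP in the gas phase.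

The geometries can stay put while the method changes. The barrier in electronic energy above the separated molecules in the gas phase, always with the saddle point and the minima on both sides as optimised at B3LYP-D3(BJ)/def2-SVP, comes to 13.0 kcal/mol at B3LYP-D3(BJ)/def2-SVP, 13.5 kcal/mol at B3LYP-D3(BJ)/6-31G(d), 15.5 kcal/mol at M06-2X/6-31G(d), 16.9 kcal/mol at ωB97X-D/6-311+G(d,p) and 18.8 kcal/mol at ωB97M-V/def2-TZVP. Step by step, from B3LYP-D3(BJ)/def2-SVP to B3LYP-D3(BJ)/6-31G(d)//B3LYP-D3(BJ)/def2-SVP the barrier, counted from the separated molecules, moves by 0.5 kcal/mol: the two values count as about the same; both barriers are in electronic energy in the gas phase. Next, from B3LYP-D3(BJ)/def2-SVP to M06-2X/6-31G(d)//B3LYP-D3(BJ)/def2-SVP the barrier, counted from the separated molecules, rises by 2.5 kcal/mol; both barriers are in electronic energy in the gas phase. Finally, from B3LYP-D3(BJ)/def2-SVP to ωB97X-D/6-311+G(d,p)//B3LYP-D3(BJ)/def2-SVP the barrier, counted from the separated molecules, rises by 3.9 kcal/mol; both barriers are in electronic energy in the gas phase.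

The step ends on a -29.3 kcal/mol reaction energy in electronic energy between the minima at the two ends of the path at ωB97M-V/def2-TZVP//B3LYP-D3(BJ)/def2-SVP in the gas phase. Beside it stands a -28.4 kcal/mol reaction energy in electronic energy between the minima at the two ends of the path at B3LYP-D3(BJ)/def2-SVP in the gas phase. The whole reaction comes to a -35.7 kcal/mol reaction energy in electronic energy between the separate, relaxed molecules of the two sides at ωB97M-V/def2-TZVP//B3LYP-D3(BJ)/def2-SVP in the gas phase. The blind forecast of -30.0 kcal/mol for the reaction energy in electronic energy between the separate, relaxed molecules of the two sides at ωB97M-V/def2-TZVP//B3LYP-D3(BJ)/def2-SVP in the gas phase was 5.7 kcal/mol too high.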